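Let us start with what the forecaster had to go on, and what was kept from it. It saw the drawn structures, the bonds that change, and the question. It saw no number of the calculation. You are in the same position for the next few minutes, so look at the reactant `O[CH:1]1[N:8]=[N:3][NH:7][NH:9]1` with me. It is a ring of five atoms, one carbon and four nitrogens. C1 carries a hydroxyl group and a hydrogen, and it is bonded to N8 on one side and to N9 on the other. N7 and N9 each carry a hydrogen. The products are `[H]/[N:9]=[CH:1]\O` and `[N+:3](=[N-:8])=[NH:7]`. What has to happen? C1-N8 breaks and N7-N9 breaks, and the ring comes apart into a piece of two ring atoms and a chain of three nitrogens. C1-N9 rises to a double bond, and N7-N3 rises to a double bond.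

How did the forecaster go on from there? The forecaster reasoned that two sigma bonds are given up while only pi bonds are built, and it reasoned that such a step should be thermally demanding. It expected the hydroxyl group to help. The forecaster pictured the oxygen lone pair feeding the new pi bond at C1 as the carbon-nitrogen bond stretches, so that this bond should be the more stretched of the two at the saddle point. The bond between the two hydrogen-bearing nitrogens was thought to have no such push, and the forecaster expected it to be stretched to a smaller extent. It also expected the two closed-shell fragments to pull the barrier down somewhat. The forecaster judged that both bonds would be stretched while the new multiple bonds would still be incomplete, so it guessed a central transition state.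

Now to the computed geometry, bond by bond. In the optimised saddle point the reacting atoms form a ring of five atoms, and the structure has a single imaginary frequency of 587i cm-1. Take the carbon-nitrogen bond. The path starts with C1-N8 measuring 1.48 Å at the reactant end of the path, and the saddle point has C1-N8 measuring 1.94 Å at the transition state. On this distance, the forecast of 2.20 Å for C1-N8 was 0.26 Å too long. And the nitrogen-nitrogen bond? Here you find N7-N9 measuring 1.43 Å at the reactant end of the path and then N7-N9 measuring 1.96 Å at the transition state. The forecast of 1.95 Å for N7-N9 was 0.01 Å too short, which counts as a hit. The guess that C1-N8 would be the more stretched of the two did not hold: by these lengths, N7-N9 has stretched slightly more.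

Lengths are one way to look at a bond; bond orders are another. A word on conventions: the charges are IAO charges and the bond orders are of Wiberg's kind, in the IAO basis, at B3LYP-D3(BJ)/def2-SVP. For the two bonds that break, the bond order of C1-N8 at the transition state, 0.49, and that of N7-N9, 0.47, are about the same. The bonds that take up the electrons stand as C1-N9 with a bond order of 1.41 at the transition state and N7-N3 with a bond order of 1.41. How far along is the whole change? In the calculation, the two breaking bonds have made 52% of their change in bond order on average. As to where the saddle point sits on the path, the blind forecast that the transition state would be central holds: the transition state is central.

What remains is the height of the climb. You need the convention before the number: energies are given in electronic energy at ωB97M-V/def2-TZVP//B3LYP-D3(BJ)/def2-SVP in the gas phase, unless something else is named, and a barrier is counted from the minimum at the reactant end of the path. The ring opening comes with a reaction energy in electronic energy between the minima at the two ends of the path at ωB97M-V/def2-TZVP//B3LYP-D3(BJ)/def2-SVP in the gas phase that comes to -8.0 kcal/mol. To get there the molecule has to pass a 35.8 kcal/mol barrier in electronic energy above the minimum at the reactant end of the path at ωB97M-V/def2-TZVP//B3LYP-D3(BJ)/def2-SVP in the gas phase. For that height, the blind forecast of 33.0 kcal/mol for the barrier in electronic energy above the minimum at the reactant end of the path at ωB97M-V/def2-TZVP//B3LYP-D3(BJ)/def2-SVP in the gas phase was 2.8 kcal/mol too low.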